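In the reaction `C=[CH:6]/[N+:5]([NH-:8])=[CH:4]/C>>C=[CH:6][NH:8]/[N:5]=[CH:4]\C`, three neighbours sit on N5: a vinyl group held through C6, the nitrogen N8 with one hydrogen and the negative formal charge, and C4, joined by a double bond and carrying a methyl group. N5 itself bears the positive formal charge, right next to the negative N8.

What changes between the two sides? In the product the vinyl group stands on N8, which still has its hydrogen, and no formal charges remain. N8-C6 is the new bond, and C6-N5 breaks in the same step.

The saddle point of this shift and the minima on both sides were optimised at B3LYP-D3(BJ)/def2-SVP; every other level here is a single point on those geometries. How high is the barrier, and how much does its number depend on the level? Barriers are counted from the minimum at the reactant end of the path; unless something else is named they are given in electronic energy, in the gas phase, at B3LYP-D3(BJ)/def2-SVP. For this shift of the vinyl group, the calculation gives a barrier of 49.1 kcal/mol in electronic energy above the minimum at the reactant end of the path at B3LYP-D3(BJ)/def2-SVP in the gas phase.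

What does B3LYP/def2-SVP make of the same saddle point? On those geometries the shift has a barrier of 48.4 kcal/mol in electronic energy above the minimum at the reactant end of the path at B3LYP/def2-SVP//B3LYP-D3(BJ)/def2-SVP in the gas phase.

And M06-2X/def2-TZVP? On these geometries the vinyl shift has a barrier of 49.0 kcal/mol in electronic energy above the minimum at the reactant end of the path at M06-2X/def2-TZVP//B3LYP-D3(BJ)/def2-SVP in the gas phase.

What remains is ωB97M-V/def2-TZVP. Its single points give the shift a barrier of 49.5 kcal/mol in electronic energy above the minimum at the reactant end of the path at ωB97M-V/def2-TZVP//B3LYP-D3(BJ)/def2-SVP in the gas phase.

Now the two ends of the path: how much energy separates the charged reactant from the uncharged product at each level? The optimised structures have a reaction energy of -22.9 kcal/mol in electronic energy between the minima at the two ends of the path at B3LYP-D3(BJ)/def2-SVP in the gas phase. Next comes a reaction energy of -22.3 kcal/mol in electronic energy between the minima at the two ends of the path at B3LYP/def2-SVP//B3LYP-D3(BJ)/def2-SVP in the gas phase. The third value is a reaction energy of -23.9 kcal/mol in electronic energy between the minima at the two ends of the path at M06-2X/def2-TZVP//B3LYP-D3(BJ)/def2-SVP in the gas phase. The set closes with a reaction energy of -24.1 kcal/mol in electronic energy between the minima at the two ends of the path at ωB97M-V/def2-TZVP//B3LYP-D3(BJ)/def2-SVP in the gas phase.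

Back to the barrier: how large is each difference from the level of the geometries, taken in the same order? Going from B3LYP-D3(BJ)/def2-SVP to B3LYP/def2-SVP//B3LYP-D3(BJ)/def2-SVP, in electronic energy in the gas phase, moves the barrier, counted from the minimum at the reactant end of the path, by 0.7 kcal/mol, which counts as about the same. For the next single point, going from B3LYP-D3(BJ)/def2-SVP to M06-2X/def2-TZVP//B3LYP-D3(BJ)/def2-SVP, in electronic energy in the gas phase, moves the barrier, counted from the minimum at the reactant end of the path, by 0.0 kcal/mol, which counts as about the same. For the remaining one, going from B3LYP-D3(BJ)/def2-SVP to ωB97M-V/def2-TZVP//B3LYP-D3(BJ)/def2-SVP, in electronic energy in the gas phase, moves the barrier, counted from the minimum at the reactant end of the path, by 0.4 kcal/mol, which counts as about the same.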